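Which bonds form and which break in the step `CS[C:7](=[S:6])[O:2][CH2:1][CH2:8]C[Si](C)(C)C>>CS[C:7]([SH:6])=[O:2].C[Si](C)(C)C[CH:8]=[CH2:1]`?

The ring of six atoms in which the bonds change runs through H8, S6, C7, O2, C1 and C8. The step drawn here, read from left to right, is a Chugaev elimination. On the left stands one molecule, the dithiocarbonate ester `CS[C:7](=[S:6])[O:2][CH2:1][CH2:8]C[Si](C)(C)C`, whose thiocarbonyl sulfur is S6 and whose ester oxygen is O2. On the right stand two molecules: the dithiocarbonic acid monoester `CS[C:7](=[O:2])[SH:6]`, which has a thiol group at S6, and the alkene allyltrimethylsilane `[CH2:1]=[CH:8]C[Si](C)(C)C`. One bond is new on the product side: H8-S6 forms, and the hydrogen H8 now sits on sulfur. Two bonds are gone from the reactant side. C8-H8 breaks at the carbon that carries the silyl-bearing chain, and C1-O2 breaks between the methylene end of the chain and the ester oxygen. C1-C8 rises to a double bond, the alkene of the silane. O2-C7 rises to a double bond, the carbonyl of the monoester. C7-S6 drops to a single bond. At the reacting atoms, C8 bears a trimethylsilylmethyl group and C7 bears a methylthio group.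

The class is one in which one molecule becomes two; both reaction energies are taken between the separate, relaxed molecules of the two sides, the reactant side's energy being taken off the product side's; energies, geometries and harmonic frequencies alike come from B3LYP-D3(BJ)/def2-SVP, gas phase; free energies are for ideal gases at 298.15 K, each species at 1 atm. The electronic reaction energy of this step, 14.4 kcal/mol, becomes -5.0 kcal/mol in free energy: the correction amounts to -19.4 kcal/mol. -14.8 kcal/mol is the entropy term by itself: splitting one molecule into two trades vibration for translation and rotation; the rest of the correction, -4.6 kcal/mol, is zero-point energy and thermal enthalpy. Whatever the class, over 8,144 computed steps in which one molecule becomes two, the largest with 24 non-hydrogen atoms, the median correction is -15.1 kcal/mol, four in five from -17.1 kcal/mol to -13.3 kcal/mol; so a step of no known class is estimated by its electronic reaction energy less 15.1 kcal/mol, with 2.0 kcal/mol as the margin. The margin is too narrow for some kinds of splitting, though, which take off about 18 kcal/mol. Within the class, over 152 counted steps, the correction has its median at -18.1 kcal/mol; -19.3 kcal/mol to -17.2 kcal/mol holds four of five; this step lies under that range. To estimate the reaction energy in free energy of a further step of this class, take 18.1 kcal/mol off its electronic reaction energy and allow 1.2 kcal/mol, that range's farthest reach from its median; such a margin covers the correction alone and says nothing of how accurate either reaction energy is. This step by the coarser rule: -0.7 kcal/mol, against -5.0 kcal/mol from the calculation, a gap of 4.3 kcal/mol, outside that rule's margin of 2.0 kcal/mol. With the class known, 14.4 kcal/mol less 18.1 kcal/mol comes to -3.7 kcal/mol, which leaves 1.3 kcal/mol to the computed -5.0 kcal/mol, outside the class's margin of 1.2 kcal/mol; here the class's rule comes nearer.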